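In `O=[C:2]=[C:5](Cl)Cl.FC(F)[C:6]#[C:7]C(F)(F)F>>O=[C:2]1[C:5](Cl)(Cl)[C:6](C(F)F)=[C:7]1C(F)(F)F` two bonds have to form, C5-C6 and C2-C7. On the ketene side C5-C2 drops to a single bond. On the alkyne side C7-C6 is a triple bond on the left of the arrow and a double bond on the right. C5 carries both chlorine atoms, C6 the difluoromethyl group and C7 the trifluoromethyl group, and C2 keeps its oxygen. The product holds a four-membered ring.

The step drawn here, read from left to right, is a [2+2] cycloaddition of a ketene with an alkyne to a cyclobutenone.

One saddle point lies between the two sides of this step. How high is it, and what number does the word barrier stand for? Which kind of energy is meant, and from which zero is it counted?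

Take the bare electronic energy to begin with. Unless something else is named, an energy here is an electronic energy at ωB97M-V/def2-TZVP on geometries from B3LYP-D3(BJ)/def2-SVP in the gas phase and a barrier is counted from the separated molecules. On that footing the calculation finds a barrier of 23.1 kcal/mol above the separated molecules, in electronic energy at ωB97M-V/def2-TZVP//B3LYP-D3(BJ)/def2-SVP in the gas phase.

What do the vibrations of the molecules add to that figure? With zero-point energy included, the saddle point stands at a barrier of 23.0 kcal/mol above the separated molecules, in electronic energy with zero-point energy at ωB97M-V/def2-TZVP//B3LYP-D3(BJ)/def2-SVP in the gas phase. Enthalpy brings a barrier of 22.9 kcal/mol above the separated molecules, in enthalpy at ωB97M-V/def2-TZVP//B3LYP-D3(BJ)/def2-SVP in the gas phase.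

What does free energy make of the same saddle point? Its activation value is the difference between the saddle point and the starting state, the quantity that enters the rate constant of transition state theory. The harmonic treatment yields a barrier of 36.2 kcal/mol above the separated molecules, in free energy (harmonic, 1 atm) at ωB97M-V/def2-TZVP//B3LYP-D3(BJ)/def2-SVP in the gas phase. How does the treatment of the low modes bear on this? The computed value with that treatment is a barrier of 37.1 kcal/mol above the separated molecules, in free energy (low modes after Grimme, 1 atm) at ωB97M-V/def2-TZVP//B3LYP-D3(BJ)/def2-SVP in the gas phase.

What does the standard state do to these two free energies? For the harmonic treatment the calculation has a barrier of 34.4 kcal/mol above the separated molecules, in free energy (harmonic, 1 M) at ωB97M-V/def2-TZVP//B3LYP-D3(BJ)/def2-SVP in the gas phase. For the low modes the count comes to a barrier of 35.2 kcal/mol above the separated molecules, in free energy (low modes after Grimme, 1 M) at ωB97M-V/def2-TZVP//B3LYP-D3(BJ)/def2-SVP in the gas phase.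

So far every count began at the separated molecules. The two partners also form a complex. What becomes of the barrier when the count begins there? In the calculation the saddle point then stands at a barrier of 27.4 kcal/mol above the complex of the two partners, in electronic energy at ωB97M-V/def2-TZVP//B3LYP-D3(BJ)/def2-SVP in the gas phase. The harmonic treatment from that zero brings a barrier of 29.8 kcal/mol above the complex of the two partners, in free energy (harmonic, 1 atm) at ωB97M-V/def2-TZVP//B3LYP-D3(BJ)/def2-SVP in the gas phase. With the low modes treated apart, the count is a barrier of 28.4 kcal/mol above the complex of the two partners, in free energy (low modes after Grimme, 1 atm) at ωB97M-V/def2-TZVP//B3LYP-D3(BJ)/def2-SVP in the gas phase.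

How far apart do the two zeros lie on the geometries' own level? Counted from the complex of the two partners the barrier in electronic energy at B3LYP-D3(BJ)/def2-SVP in the gas phase is 7.0 kcal/mol higher than counted from the separated molecules. The depth of the complex is no sharp number here: in a double-zeta basis close partners borrow each other's basis functions, and that lowers both the complex and the transition state by a few kcal/mol against the separated molecules.

Where does the step lead?

The step has a -51.7 kcal/mol reaction energy between the minima at the two ends of the path, in electronic energy at ωB97M-V/def2-TZVP//B3LYP-D3(BJ)/def2-SVP in the gas phase. The path has a -52.0 kcal/mol reaction energy between the minima at the two ends of the path, in electronic energy at B3LYP-D3(BJ)/def2-SVP in the gas phase.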